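As drawn, `[BH3-:3][NH3+:6].FC(F)(F)c1cccc([N:7]=[CH2:8])c1>>[BH2:3][NH2:6].FC(F)(F)c1cccc([NH:7][CH3:8])c1` places hydrogens on the boron and the nitrogen of one molecule and an aryl group on the nitrogen of the other. The amine borane `[BH3-:3][NH3+:6]` has B3 bonded to N6, with three hydrogens on B3, H3 among them, and three hydrogens on N6, H6 among them. B3 carries a formal negative charge and N6 a formal positive charge. The imine `[CH2:8]=[N:7]c1cccc(C(F)(F)F)c1` has its double bond between C8 and N7. C8 is a methylene end, bearing two hydrogens besides its bond to N7. N7 bears no hydrogen; its other substituent is the aryl ring. That ring carries a trifluoromethyl group meta to N7, on a ring carbon one atom removed from the carbon that holds N7. The right-hand side of the equation holds `BN` and `CNc1cccc(C(F)(F)F)c1`. As drawn, from left to right, this step is a transfer of two hydrogens from an amine borane to an imine.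

Comparing the two sides atom by atom gives the bond changes. H3 stands on B3 on the left and on C8 on the right: B3-H3 breaks and H3-C8 forms. H6 stands on N6 on the left and on N7 on the right: H6-N6 breaks and H6-N7 forms. Two bonds therefore form and two break. The two hydrogens leave neighbouring atoms of one molecule, B3 and N6, and arrive on neighbouring atoms of the other, C8 and N7. C8-N7 drops to a single bond. C8 now bears three hydrogens, which makes it a methyl group on N7. N7 now bears the former H6, that methyl group and the aryl ring, and the imine has become a secondary amine. The trifluoromethyl group keeps its place on the ring. In the other product, B3 and N6 are neutral as drawn and each bears two hydrogens, and the drawing joins them by a single bond, as it does on the left.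

At B3LYP-D3(BJ)/def2-SVP in the gas phase: electronic energies, counted from the complex of the two partners; a bond's progress is the share made of its change in Wiberg bond order between the path's two ends. This step's barrier is 12.8 kcal/mol and its reaction energy -31.1 kcal/mol. At the saddle point H6-N7 measures 1.47 Å (bond order 0.29), H3-C8 measures 1.45 Å (bond order 0.39), H6-N6 measures 1.15 Å (bond order 0.61) and B3-H3 measures 1.37 Å (bond order 0.55). At the saddle point the four forming and breaking bonds have come 34% of their way on the mean; its class, 82 steps computed alike, has a median of 38%, with eight of ten from 35% to 40%: this step lies at the lower edge of that span, within a point of its end. These steps split at their median reaction energy, -20.6 kcal/mol: the more downhill half has its saddle points at a median of 38%, the other half at 38%: within a point of each other: in this class the two halves do not part; this step is of the more downhill half. Three classes computed alike, in the order of their median reaction energies, each with that median and with the median of how far the bonds have come at its saddle points: a 1,3-dipolar cycloaddition of a nitrile sulfide to an alkyne, 395 steps: -75.2 kcal/mol, 18%; this step's class, 82 steps: -20.6 kcal/mol, 38%; a [1,5]-sigmatropic hydrogen shift, 648 steps: -1.4 kcal/mol, 49%. On a next step of this step's class allow for 3 points to either side of the class's median: eight of ten or more of its steps lie within that.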